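How high is the barrier to carrying two joined ring systems past each other when an amino group sits beside the joining bond? The question is posed here for `c1ccc(-n2n[cH:9][c:10]3c2nc[cH:1][c:8]3-[c:6]2[c:2]([NH2:3])ncn[cH:7]2)nc1`, molecule A, and `c1cc2occc2c(Oc2c[c:15]([NH2:13])[c:18](-[c:12]3[n:14]4ccnc4cc[cH:17]3)[cH:16]c2)n1`, molecule B. Each shows a turn around the bond between two aromatic rings, through the plane. Both drawings put the moving bond between carbon atoms of aromatic rings, and in both the partner on one side is a pyridine ring fused to a five-membered ring, while the ring on the other side carries the amino group. The origin of both energies and geometries is OrbMol v2, a neural network potential. The drawings part at the ring with the amino group, a pyrimidine in molecule A and a benzene in molecule B, and at the fusion, where the ring atom beside the bond is carbon in molecule A and nitrogen in molecule B. Further out, a pyridine ring sits on a nitrogen of the pyrazole in molecule A, and an ether oxygen opposite C18 in molecule B leads to a furan fused to a pyridine. Around C6-C8 of molecule A, C2 bears an amino group, C7 bears a hydrogen, C10 belongs to a fused ring and C1 bears a hydrogen. In the flat form of molecule A C2 lines up with C1, and C7 with C10. The angle between the two ring planes of molecule A moves from about 50° through 7° at the saddle point to about 50°. On the edge where C2 of molecule A faces C1, the closest contact at the saddle point is H3···H1 at 1.79 Å, and at the saddle point, where C7 of molecule A meets C10, H7···H9 is down to 1.84 Å. C6-C8 of molecule A reads 1.49 Å in the transition state, against 1.48 Å before the turn and 1.48 Å after the turn. Counting starts at the starting minimum, in gas-phase electronic energy. The passage costs a barrier of 9.9 kcal/mol for molecule A. One starting conformer of each molecule was followed. The end minus the start of molecule A comes to 0.0 kcal/mol, and the two count as level. One saddle point was located in each molecule, and others may exist. The reading of the second drawing runs along the same lines, with its fused side now presenting a nitrogen. Around C18-C12 of molecule B, C16 bears a hydrogen, C15 bears an amino group, C17 bears a hydrogen and N14 belongs to a fused ring. At the saddle point C15 of molecule B faces C17 and C16 faces N14. At the saddle point the twist about C18-C12 of molecule B comes to 3°; it is about 70° before the turn and about 60° after the turn. Where C15 of molecule B passes C17, the nearest approach is H13···H17 at 1.83 Å. The calculation places a saddle point 18.4 kcal/mol above the start for molecule B. The potential approximates ωB97M-V in def2-TZVPD. End minus start of molecule B is 0.4 kcal/mol, too little to call one the lower. The barrier of molecule B is 8.5 kcal/mol higher than that of molecule A. The comparison sets a pyrimidine and a pyrazole-fused pyridine against a benzene and an imidazole-fused pyridine. These are different molecules, so a gap in barrier need not come from the axis alone.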